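Bonds to track in `C[O:5][C:9]Cl.Brc1ccc([SiH3:7])cc1>>C[O:5][C@@H:9](Cl)[SiH2:7]c1ccc(Br)cc1`: C9-Si7 and C9-H7 form, Si7-H7 breaks. As drawn, from left to right, this step is an insertion of a singlet carbene into the Si-H bond of a hydrosilane. In the carbene, C9 carries the methoxy oxygen O5 and a chlorine; in the product, it also carries silicon and hydrogen. H7 leaves Si7 for C9, and Si7 keeps its aryl ring, with bromine para to silicon.

Questions for later me: how high is the saddle point, and how much does the answer move with what gets called the barrier? Does each change of energy kind push it up, push it down, or leave it alone? And what happens to it on the same geometries at other levels?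

The setting, unless another is named: electronic energy, ωB97M-V/def2-TZVP//B3LYP-D3(BJ)/def2-SVP, the gas phase, with a barrier measured from the complex of the two partners. For the bare starting point, the step has a 23.5 kcal/mol barrier in electronic energy above the complex of the two partners at ωB97M-V/def2-TZVP//B3LYP-D3(BJ)/def2-SVP in the gas phase.

Now the kinds of energy, one at a time. With zero-point energy included, the step has a 23.0 kcal/mol barrier in electronic energy with zero-point energy above the complex of the two partners at ωB97M-V/def2-TZVP//B3LYP-D3(BJ)/def2-SVP in the gas phase. As a shift, at B3LYP-D3(BJ)/def2-SVP in the gas phase, electronic energy with zero-point energy in place of electronic energy moves the barrier, counted from the complex of the two partners, by 0.5 kcal/mol: the two values count as about the same. Enthalpy is next, and the step has a 22.2 kcal/mol barrier in enthalpy above the complex of the two partners at ωB97M-V/def2-TZVP//B3LYP-D3(BJ)/def2-SVP in the gas phase. In shift terms, at B3LYP-D3(BJ)/def2-SVP in the gas phase, enthalpy in place of electronic energy lowers the barrier, counted from the complex of the two partners, by 1.3 kcal/mol. Free energy comes after that, and the step has a 25.3 kcal/mol barrier in free energy (harmonic, 1 atm) above the complex of the two partners at ωB97M-V/def2-TZVP//B3LYP-D3(BJ)/def2-SVP in the gas phase. Written as a shift, at B3LYP-D3(BJ)/def2-SVP in the gas phase, free energy (harmonic, 1 atm) in place of electronic energy raises the barrier, counted from the complex of the two partners, by 1.8 kcal/mol.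

The treatment of low modes after Grimme gives each vibration an entropy between that of a harmonic oscillator and that of a free rotor, the softer the vibration, the closer to the rotor, while zero-point energy and enthalpy stay harmonic. With that treatment, the step has a 24.1 kcal/mol barrier in free energy (low modes after Grimme, 1 atm) above the complex of the two partners at ωB97M-V/def2-TZVP//B3LYP-D3(BJ)/def2-SVP in the gas phase. As a shift, at B3LYP-D3(BJ)/def2-SVP in the gas phase, free energy (low modes after Grimme, 1 atm) in place of electronic energy moves the barrier, counted from the complex of the two partners, by 0.6 kcal/mol: the two values count as about the same.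

The standard state is the last switch. Harmonic modes then give a 25.3 kcal/mol barrier in free energy (harmonic, 1 M) above the complex of the two partners at ωB97M-V/def2-TZVP//B3LYP-D3(BJ)/def2-SVP in the gas phase. Grimme's low modes give a 24.1 kcal/mol barrier in free energy (low modes after Grimme, 1 M) above the complex of the two partners at ωB97M-V/def2-TZVP//B3LYP-D3(BJ)/def2-SVP in the gas phase. The matching shifts are next. At B3LYP-D3(BJ)/def2-SVP in the gas phase, free energy (harmonic, 1 M) in place of electronic energy raises the barrier, counted from the complex of the two partners, by 1.8 kcal/mol. At B3LYP-D3(BJ)/def2-SVP in the gas phase, free energy (low modes after Grimme, 1 M) in place of electronic energy moves the barrier, counted from the complex of the two partners, by 0.6 kcal/mol: the two values count as about the same.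

Now the functionals and basis sets, on unchanged structures. With the saddle point and the minima on both sides kept as optimised at B3LYP-D3(BJ)/def2-SVP, the barrier in electronic energy above the complex of the two partners in the gas phase comes to 14.0 kcal/mol at B3LYP-D3(BJ)/def2-SVP, 16.8 kcal/mol at B3LYP-D3(BJ)/6-31G(d), 21.8 kcal/mol at M06-2X/6-31G(d), 11.1 kcal/mol at PBE0-D3(BJ)/def2-SVP and 23.5 kcal/mol at ωB97M-V/def2-TZVP. Keeping the functional and changing the basis set, in electronic energy in the gas phase, the change from B3LYP-D3(BJ)/def2-SVP to B3LYP-D3(BJ)/6-31G(d)//B3LYP-D3(BJ)/def2-SVP raises the barrier, counted from the complex of the two partners, by 2.8 kcal/mol. Changing both, in electronic energy in the gas phase, the change from B3LYP-D3(BJ)/def2-SVP to M06-2X/6-31G(d)//B3LYP-D3(BJ)/def2-SVP raises the barrier, counted from the complex of the two partners, by 7.8 kcal/mol. Changing the functional alone, in electronic energy in the gas phase, the change from B3LYP-D3(BJ)/def2-SVP to PBE0-D3(BJ)/def2-SVP//B3LYP-D3(BJ)/def2-SVP lowers the barrier, counted from the complex of the two partners, by 2.9 kcal/mol.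

Where does the path end? The step shows a reaction energy of -56.5 kcal/mol in electronic energy between the minima at the two ends of the path at ωB97M-V/def2-TZVP//B3LYP-D3(BJ)/def2-SVP in the gas phase. It also shows a reaction energy of -57.5 kcal/mol in electronic energy between the minima at the two ends of the path at B3LYP-D3(BJ)/def2-SVP in the gas phase.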